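The alcohol is `C[CH2:3][OH:1]`: C3 carries a methyl group and, among its hydrogens, H3, and its neighbour O1 carries H1. The imine is `C[C:7](C)=[N:8]c1ccc(Br)cc1`: C7 carries two methyl groups, and N8, double-bonded to C7, carries a benzene ring with a bromine opposite the nitrogen. Here is the step as drawn: `C[CH2:3][OH:1].C[C:7](C)=[N:8]c1ccc(Br)cc1>>C[CH:3]=[O:1].C[CH:7](C)[NH:8]c1ccc(Br)cc1`. The step drawn here, read from left to right, is an uncatalysed transfer of two hydrogens from an alcohol to an imine.

Reading the two sides against each other, H3 goes over to C7 and H1 goes over to N8. H3-C7 forms, H1-N8 forms, H3-C3 breaks, O1-H1 breaks. C3-O1 rises to a double bond, and C7-N8 drops to a single bond. The methyl groups and the ring stay as drawn.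

Anyone planning this reaction wants one thing from the calculation: how high is the barrier? Yet one saddle point can carry several numbers. Which kind of energy is meant, and from which zero is it counted? How far apart do the numbers lie?

The setting, unless another is named: electronic energy, ωB97M-V/def2-TZVP//B3LYP-D3(BJ)/def2-SVP, the gas phase, with a barrier measured from the separated molecules. On that footing the step has a 29.1 kcal/mol barrier at ωB97M-V/def2-TZVP//B3LYP-D3(BJ)/def2-SVP in the gas phase, in electronic energy, above the separated molecules. Bring in zero-point energy and the calculation shows a 27.8 kcal/mol barrier at ωB97M-V/def2-TZVP//B3LYP-D3(BJ)/def2-SVP in the gas phase, in electronic energy with zero-point energy, above the separated molecules. Enthalpy comes next, and with it the step has a 26.8 kcal/mol barrier at ωB97M-V/def2-TZVP//B3LYP-D3(BJ)/def2-SVP in the gas phase, in enthalpy, above the separated molecules. On to free energy, where the plain harmonic treatment brings a 41.2 kcal/mol barrier at ωB97M-V/def2-TZVP//B3LYP-D3(BJ)/def2-SVP in the gas phase, in free energy (harmonic, 1 atm), above the separated molecules.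

The low-mode treatment after Grimme gives each vibration an entropy between that of a harmonic oscillator and that of a free rotor, closer to the rotor the softer the vibration, while zero-point energy and enthalpy stay harmonic. With that treatment the step has a 41.4 kcal/mol barrier at ωB97M-V/def2-TZVP//B3LYP-D3(BJ)/def2-SVP in the gas phase, in free energy (low modes after Grimme, 1 atm), above the separated molecules.

One switch remains, the standard state. The harmonic free energy on the molar standard state comes to a 39.3 kcal/mol barrier at ωB97M-V/def2-TZVP//B3LYP-D3(BJ)/def2-SVP in the gas phase, in free energy (harmonic, 1 M), above the separated molecules, and the low-mode version comes to a 39.5 kcal/mol barrier at ωB97M-V/def2-TZVP//B3LYP-D3(BJ)/def2-SVP in the gas phase, in free energy (low modes after Grimme, 1 M), above the separated molecules.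

Every count so far starts at the separated molecules. The two partners also form a complex, and that minimum is a zero of its own. Counted from there, the saddle point has a 36.8 kcal/mol barrier at ωB97M-V/def2-TZVP//B3LYP-D3(BJ)/def2-SVP in the gas phase, in electronic energy, above the complex of the two partners. Turning to free energy on that same zero, the saddle point has a 36.2 kcal/mol barrier at ωB97M-V/def2-TZVP//B3LYP-D3(BJ)/def2-SVP in the gas phase, in free energy (harmonic, 1 M), above the complex of the two partners.

Where does the step lead? The path shows a -4.5 kcal/mol reaction energy at B3LYP-D3(BJ)/def2-SVP in the gas phase, in electronic energy, between the minima at the two ends of the path. The step has a -5.2 kcal/mol reaction energy at ωB97M-V/def2-TZVP//B3LYP-D3(BJ)/def2-SVP in the gas phase, in electronic energy, between the minima at the two ends of the path.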